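`C[C:9](=[CH2:6])[CH2:3][S:5][C:7]#[N:8]>>C[C:9]([CH2:6][N:8]=[C:7]=[S:5])=[CH2:3]`

`CC(C)(C)O[C:9](=[CH2:6])[CH2:3][S:5][C:7]#[N:8]>>CC(C)(C)O[C:9]([CH2:6][N:8]=[C:7]=[S:5])=[CH2:3]`

One class holds both reactions shown: taken from left to right as drawn, either one is a [3,3]-sigmatropic rearrangement of an allylic cyanate or thiocyanate to an isocyanate or isothiocyanate.

The methyl member and the tert-butoxy member share their reacting atoms, C3, S5, C7, N8, C6 and C9, and the same bonds change in each. On the left-hand side stands an allylic thiocyanate: the methylene carbon C3 carries S5, S5 carries the cyano group of C7 and N8, joined by a triple bond, and C9 stands between C3 and the terminal methylene carbon C6, with a double bond to C6. On the right-hand side stands an allylic isothiocyanate: C6 carries N8, and the chain of N8, C7 and S5 has two double bonds. The right-hand side has the new bond N8-C6, which the left-hand side lacks, and S5-C3 is lost. C7-S5 rises to a double bond. N8-C7 is triple on the left and double on the right. C3-C9 rises to a double bond, and C9-C6 drops to a single bond. The one group that is changed is the substituent on C9: a methyl group in the methyl member, and a tert-butoxy group, bonded through its oxygen atom, in the tert-butoxy member. On both sides of each reaction this group sits on C9, an atom whose bonds to C3 and C6 change, and next to C3 and C6, the carbon atoms of the bonds formed and broken.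

Reactants and products keep the structures optimised at B3LYP-D3(BJ)/def2-SVP, at whichever level their energy is computed; two reaction energies within 1.0 kcal/mol of each other are too close to call; otherwise the more negative one is named as the lower; only the level changes; the reaction energies stay electronic and in the gas phase; either member's reaction energy is a difference between the reactant and the product, each at its lowest located minimum: right-hand side less left-hand side.

The reaction energies at M06-2X/def2-TZVP are -5.7 kcal/mol (the methyl member) and -6.8 kcal/mol (the tert-butoxy member): a difference of 1.1 kcal/mol, and the tert-butoxy member lies lower.

At ωB97M-V/def2-TZVP the methyl member shows a reaction energy of -3.8 kcal/mol, the tert-butoxy member one of -5.2 kcal/mol: the tert-butoxy member is lower in reaction energy by 1.4 kcal/mol.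

Subtracting the methyl member's reaction energy from the tert-butoxy member's gives the energy of a formal exchange: the tert-butoxy member's reaction forwards, the methyl member's backwards.

On going from M06-2X/def2-TZVP to ωB97M-V/def2-TZVP the reaction energy of the methyl member shifts by +1.9 kcal/mol, the one of the tert-butoxy member by +1.6 kcal/mol; that takes the difference from -1.1 kcal/mol to -1.4 kcal/mol: a change of 0.3 kcal/mol.

For 206 pairs from 148 reactions of the class, one reaction energy shifts by 1.7 kcal/mol and a pair's difference by 0.4 kcal/mol (median sizes); in eight pairs out of ten the difference changes by 0.7 kcal/mol at most; a lower member can be named at M06-2X/def2-TZVP in 148 pairs: at ωB97M-V/def2-TZVP the same member is lower in 142, the other in none, and the call is too close in 6; that count includes this pair.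

For a pair of the class that was not counted, estimate the difference at ωB97M-V/def2-TZVP by the one at M06-2X/def2-TZVP; eight times out of ten the two lie within 0.7 kcal/mol; the lower member stays the lower in 142 of 148 pairs that can be ranked; one reaction energy alone shifts by 1.7 kcal/mol in the median, at least double the 0.4 kcal/mol of a difference; the counts compare one setting with the other and give no verdict on either level.

This pair: a change of 0.3 kcal/mol in the difference, within the 0.7 kcal/mol that covers eight pairs in ten; the tert-butoxy member stays the lower member, at M06-2X/def2-TZVP and at ωB97M-V/def2-TZVP.

How often such an estimate holds was counted on some computed cases of the class; for further cases it may hold less often.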